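`C[C:6]1([OH:7])CC[CH2:1][CH2:4]1`

What has to happen to H7-H1, C1-H1, C6-C4 and O7-H7 in `C[C:6]1([OH:7])CC[CH2:1][CH2:4]1>>C[C:6](CC[CH:1]=[CH2:4])=[O:7].[H][H]`? The steps of one class all share one pattern of changing bonds between the same elements; in this step a hydrogen-hydrogen bond forms, a carbon-carbon bond breaks, a carbon-hydrogen bond breaks, a hydrogen-oxygen bond breaks, a carbon-carbon single bond becomes a double bond and a carbon-oxygen single bond becomes a double bond; the members are steps that start from one molecule, taken from two public data sets and computed anew. In the steps of one class the same bonds change and the same ones share an atom; the members have at most 8 non-hydrogen atoms. The molecule on the left is a cyclopentanol with a methyl group on its carbinol carbon. Its five-membered carbon ring holds C6, C4, C1 and two unlabelled methylene carbons. C6 is a tertiary carbon: it bears the methyl group and the hydroxyl group, with O7 as the oxygen and H7 as the hydrogen of that group, and its ring neighbours are C4 and one of the unlabelled methylene carbons. C4 is the methylene carbon between C6 and C1. C1 is also a methylene carbon, with H1 as one of its two hydrogens, and its other ring neighbour is the second unlabelled methylene carbon. On the oxygen side, O7-H7 breaks. On the carbon side, C1-H1 breaks. H7-H1 forms, and it is the bond of the dihydrogen molecule on the right. C6-C4 breaks in the same step, and the five-membered ring opens. The other product is an open-chain methyl ketone. In it, C6-O7 rises to a double bond, and C6 bears this carbonyl oxygen, the methyl group and the chain. C1-C4 rises to a double bond, with C4 as a terminal methylene and C1 bearing one hydrogen. At the saddle point the reacting atoms H7, O7, C6, C4, C1 and H1 form a ring of six atoms. B3LYP-D3(BJ)/def2-SVP for energies, geometries and harmonic frequencies alike, an ideal gas at 298.15 K and 1 atm; in this class one molecule passes through the saddle point, and barriers count from the minimum at the reactant end of the path. Zero-point energy, thermal enthalpy and entropy all change on the way up; the first two changes, and minus the temperature times the third, make the electronic barrier a free energy of activation. A correction of -5.2 kcal/mol leads from this step's barrier of 84.9 kcal/mol in electronic energy to 79.7 kcal/mol in free energy. 41 steps counted for the class: a median correction of -7.5 kcal/mol, four in five between -8.7 kcal/mol and -5.5 kcal/mol; this step's correction lies over that range. With 7.5 kcal/mol taken off, the electronic barrier met the barrier in free energy within 2.0 kcal/mol in at least four of five counted steps; the same serves for a further step of the class. Here: 84.9 kcal/mol less 7.5 kcal/mol leaves 77.4 kcal/mol, against 79.7 kcal/mol computed: 2.3 kcal/mol apart, outside the margin.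

How often such an estimate holds was counted on some computed cases of the class; for further cases it may hold less often.

With the geometries unchanged, a better level, ωB97M-V/def2-TZVP, gives this step an electronic barrier of 94.8 kcal/mol.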